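Start with what is drawn. The azide is `N#Cc1ccc([N:3]=[N+:2]=[N-:8])cc1`: N3 carries the aryl ring with a cyano group para to it, N2 is the central nitrogen and N8 is the bare terminal nitrogen. The alkyne is `c1cc([C:4]#[CH:7])co1`: C4 carries the furyl ring and C7 carries only its hydrogen. So each molecule brings one substituted end and one bare end. Two bonds form on either path and close a five-membered ring, and the fork lies in which carbon goes to which nitrogen.

In the substituted carbon at substituted nitrogen path, `N#Cc1ccc([N:3]=[N+:2]=[N-:8])cc1.c1cc([C:4]#[CH:7])co1>>N#Cc1ccc(-[n:3]2[n:2][n:8][cH:7][c:4]2-c2ccoc2)cc1`, N3-C4 and N8-C7 form, and the product `N#Cc1ccc(-[n:3]2[n:2][n:8][cH:7][c:4]2-c2ccoc2)cc1` has the furyl ring on C4 beside N3. In the substituted carbon at terminal nitrogen path, `N#Cc1ccc([N:3]=[N+:2]=[N-:8])cc1.c1cc([C:4]#[CH:7])co1>>N#Cc1ccc(-[n:3]2[n:2][n:8][c:4](-c3ccoc3)[cH:7]2)cc1`, N3-C7 and N8-C4 form, and the product `N#Cc1ccc(-[n:3]2[cH:7][c:4](-c3ccoc3)[n:8][n:2]2)cc1` has the furyl ring on C4 beside N8.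

The forecaster reasoned that the para cyano group would pull electron density out of the azide and lower its empty orbital. It expected the occupied orbital of the alkyne to pair mainly with that empty orbital. The forecaster mistakenly thought that the empty orbital would have its larger lobe on N3, whereas in an azide that lobe lies on the terminal nitrogen, N8. It reasoned that the furyl ring would push density toward C4 and shift the larger lobe of the occupied orbital onto C7. On that mistaken picture of the azide, large lobe on large lobe should then join N3 to C7 and N8 to C4. The forecaster also expected that the furyl ring on C4 approaching N3 would put two aryl rings at one forming bond, which would twist them out of plane and raise the barrier. The forecaster judged that the substituted carbon at terminal nitrogen path would have the lower barrier, and it guessed a definite size for the gap.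

The level is ωB97M-V/def2-TZVP//B3LYP-D3(BJ)/def2-SVP in the gas phase, the energies are given in electronic energy and a barrier is counted from the separated molecules, unless something else is named. On the direction of the gap: the blind forecast that the substituted carbon at terminal nitrogen path would have the lower barrier does not hold: the barrier in electronic energy above the separated molecules at ωB97M-V/def2-TZVP//B3LYP-D3(BJ)/def2-SVP in the gas phase on the substituted carbon at terminal nitrogen path, 19.9 kcal/mol, is higher than that on the substituted carbon at substituted nitrogen path, 18.6 kcal/mol. The blind forecast of 1.5 kcal/mol for the gap by which the substituted carbon at terminal nitrogen path would lie below the other, both barriers taken in electronic energy above the separated molecules at ωB97M-V/def2-TZVP//B3LYP-D3(BJ)/def2-SVP in the gas phase, came out 2.8 kcal/mol too large.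

Next, how the two saddle points are built. The bond orders are of Wiberg's kind, in the IAO basis, at B3LYP-D3(BJ)/def2-SVP. On the path that joins N3 to C4, N3-C4 at the transition state of the substituted carbon at substituted nitrogen path, 2.35 Å, is longer than N8-C7, 2.05 Å. Read as progress, N3-C4 has covered 17% of the way to its product bond order at the transition state of the substituted carbon at substituted nitrogen path, and N8-C7 has covered 27% of the way to its product bond order.

Turning to the other way round, the saddle point has N3-C7 at 2.21 Å and N8-C4 at 2.18 Å at the transition state of the substituted carbon at terminal nitrogen path. There N3-C7 has covered 22% of the way to its product bond order, and N8-C4 has covered 23% of the way to its product bond order. N8-C4 and N3-C7 are about equally far along at the transition state of the substituted carbon at terminal nitrogen path. Across the pair, the transition state is early in both paths.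

Now the two saddle points side by side. The barrier in electronic energy above the separated molecules at ωB97M-V/def2-TZVP//B3LYP-D3(BJ)/def2-SVP in the gas phase of the substituted carbon at substituted nitrogen path lies 1.3 kcal/mol below that of the substituted carbon at terminal nitrogen path. The substituted carbon at substituted nitrogen path is favoured over the substituted carbon at terminal nitrogen path, of the paths computed.

And the two products? The reaction energy in electronic energy between the separate, relaxed molecules of the two sides at ωB97M-V/def2-TZVP//B3LYP-D3(BJ)/def2-SVP in the gas phase on the substituted carbon at terminal nitrogen path, -71.0 kcal/mol, and that on the substituted carbon at substituted nitrogen path, -70.1 kcal/mol, are about the same.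

The pair of barriers comes back once again: the barrier in electronic energy above the separated molecules at B3LYP-D3(BJ)/def2-SVP in the gas phase on the substituted carbon at terminal nitrogen path, 13.8 kcal/mol, is higher than that on the substituted carbon at substituted nitrogen path, 12.1 kcal/mol.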